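Given `C[CH:1]=O.C[CH:5](C)[CH:9]=O>>C[C:1](=O)[CH:5](C)C.O=[CH2:9]`, which of the bonds C1-H1, C5-C9, C5-C1 and C9-H1 must be made, which must be broken, and how far does the barrier depend on the kind of calculation?

The steps of one class all share one pattern of changing bonds between the same elements; in this step a carbon-carbon bond forms, a carbon-hydrogen bond forms, a carbon-carbon bond breaks and a carbon-hydrogen bond breaks; the members are steps that start from two molecules, taken from a public data set and computed anew. For the class it counts which bonds change and which of them share an atom, nothing else in the molecules; no member has more than 10 non-hydrogen atoms.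

C5-C1 forms and C1-H1 breaks at C1, the carbonyl carbon of acetaldehyde; C9-H1 forms and C5-C9 breaks at C9, the carbonyl carbon of isobutyraldehyde. Each reactant is an aldehyde with one carbonyl group, neither has a ring, and neither carries a formal charge. Now look at what each reacting atom bears in the drawing. C1 bears a methyl group and the carbonyl oxygen beside H1, its aldehyde hydrogen. C9 bears the carbonyl oxygen and a hydrogen of its own beside C5. C5 is a tertiary carbon, with two methyl groups and one hydrogen beside its bond to C9. At the saddle point the reacting atoms C1, H1, C9 and C5 form a ring of four atoms. Two molecules come out. The new C5-C1 bond gives methyl isopropyl ketone, in which C1 bears the methyl group, the oxygen and C5. The new C9-H1 bond gives formaldehyde, in which C9 bears two hydrogens and the oxygen.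

Barriers from the separated molecules, in electronic energy, in the gas phase, on geometries optimised at B3LYP-D3(BJ)/def2-SVP. This step's barrier reads 78.0 kcal/mol at B3LYP/def2-SVP and 71.3 kcal/mol at B3LYP-D3(BJ)/def2-SVP, a move by -6.7 kcal/mol. Eight of ten of the 86 steps of its class computed alike show a move between -6.9 kcal/mol and -4.4 kcal/mol, with a median of -5.7 kcal/mol: this step lies inside that span. What carries over to a next step computed alike is the barrier at B3LYP/def2-SVP plus the class's median, with an allowance of 1.3 kcal/mol, as an estimate of the barrier at B3LYP-D3(BJ)/def2-SVP: of the steps counted, eight of ten or more bear that out. This step's own barriers, 78.0 kcal/mol at B3LYP/def2-SVP and 71.3 kcal/mol at B3LYP-D3(BJ)/def2-SVP, differ by 6.7 kcal/mol; the class's median added gives a sum of 72.3 kcal/mol, 1.0 kcal/mol away: within the allowance. The 86 steps counted include this step.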